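Let us begin with the bonds that have to be made and broken in `COC(OC)/[CH:2]=[CH:3]/[CH2:7][CH2:6]/[CH:9]=[CH:5]/C>>COC(OC)[C@H:2]([C@H:5](C)[CH:9]=[CH2:6])[CH:3]=[CH2:7]`: C5-C2 forms and C6-C7 breaks. Read the left side slowly. You have a chain of six carbons, C2, C3, C7, C6, C9 and C5, with C3-C2 as the double bond at one end and C5-C9 as the double bond at the other. In the middle stand two methylene carbons, C7 and C6, joined by a single bond. What hangs on the ends of the chain? C2 carries the carbon with the two methoxy groups, and C5 carries a methyl group. So the two substituted ends of the chain are the atoms that meet.

What becomes of the double bonds? C3-C2 drops to a single bond and C5-C9 drops to a single bond. C7-C3 rises to a double bond and C9-C6 rises to a double bond. Now count: one bond forms, one bond breaks, and two double bonds stand on each side of the arrow. Nothing enters and nothing leaves, so the product is an isomer of the reactant.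

Look at the right side next. C3 and C7 are now a vinyl group on C2, and C9 and C6 are a vinyl group on C5, with the old methylene carbons as the terminal atoms of those groups. The new bond C5-C2 links two carbons that each have one hydrogen and three carbon neighbours, and both are stereocentres as drawn.

What shape do the reacting atoms take at the saddle point? In the calculation they form a ring of six atoms, a boat. And how high is that saddle point?

Energies are electronic, at B3LYP-D3(BJ)/def2-SVP; the barrier is counted from the minimum at the reactant end of the path; each number in a solvent rests on single points at the gas-phase geometries and is set against the gas phase; 0.5 kcal/mol or less counts as about the same. The calculation finds a barrier of 39.0 kcal/mol in the gas phase for this step. For acetonitrile, the conductor-like model raises the barrier by 0.5 kcal/mol; SMD raises it by 1.4 kcal/mol: the first counts as about the same as in the gas phase. For toluene, the conductor-like model raises the barrier by 0.3 kcal/mol; SMD raises it by 1.5 kcal/mol: the first counts as about the same as in the gas phase. Between the two solvents in the conductor-like model the barrier differs by 0.2 kcal/mol, which counts as about the same. By charge is meant the IAO charge. The labelled atoms are the six chain carbons C2, C3, C7, C6, C9 and C5 as drawn, and at them C5-C2 forms, C6-C7 breaks, C9-C6 rises to a double bond, C7-C3 rises to a double bond, C5-C9 drops to a single bond and C3-C2 drops to a single bond. The labelled atoms bear about as much charge, whatever its sign, at the transition state as at the reactant end of the path. In every 100 steps computed alike whose labelled atoms bear about as much charge, signs aside, at the transition state, acetonitrile in the conductor-like model lowers the barrier in 48, raises it in 17 and leaves it about the same in 35: this step belongs to the 35 with about the same barrier; in SMD acetonitrile raises this step's barrier. B3LYP-D3(BJ)/def2-SVP puts this step's gas-phase barrier too low: on the same geometries ωB97M-V/def2-TZVP gives 47.4 kcal/mol.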